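`CO[C:6]([CH:4]=[CH2:3])=[CH2:1].O=C1C=C(Br)C(=O)[CH:7]=[CH:5]1`

What has to be known before any number means something? The atoms come first. In every member the reacting atoms form a ring of six atoms: C1, C6, C4 and C3 from the diene, C5 and C7 from the quinone. For the methoxy member the whole change is `CO[C:6]([CH:4]=[CH2:3])=[CH2:1].O=C1C=C(Br)C(=O)[CH:7]=[CH:5]1>>CO[C:6]1=[CH:4][CH2:3][C@H:5]2C(=O)C=C(Br)C(=O)[C@H:7]2[CH2:1]1`. Two bonds form, C3-C5 and C1-C7, and nothing breaks. C4-C6 rises to a double bond, while C3-C4, C6-C1 and C5-C7 each drop to a single bond. In the product these six carbons make a new six-membered ring, fused to the ring of the quinone at C5 and C7. In each product the group on C6 stands on the new ring double bond, C4-C6.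

What stays fixed? The quinone `O=C1C=CC(=O)C(Br)=C1` is the same in all four members, and its bromine stands on the other ring double bond, outside the reacting atoms. What differs? Only the group on C6, and C6, joined to both C1 and C4, is itself one of the reacting atoms. The dienes are `[CH2:3]=[CH:4][C:6](=[CH2:1])OC` for the methoxy member, `[CH2:3]=[CH:4][C:6](=[CH2:1])C(F)(F)F` for the trifluoromethyl member, `[CH2:3]=[CH:4][C:6](=[CH2:1])Cl` for the chloro member and `[CH2:3]=[CH:4][C:6](=[CH2:1])F` for the fluoro member. As drawn, they fall into three groups by the atom bound to C6: oxygen in the methoxy member, carbon in the trifluoromethyl member, a halogen in the chloro and fluoro members.

Three questions stay open at this point: how high each barrier is, what else changes from member to member, and how the two new bonds share the work. A barrier needs a method and a zero before it can be compared with anything. What follows is electronic energy at ωB97M-V/def2-TZVP on geometries from B3LYP-D3(BJ)/def2-SVP in the gas phase wherever nothing else is named, with each barrier counted from the separated molecules. Each member's transition state is the exo one; the endo paths are not compared here. Take the oxygen-bound and the carbon-bound groups as one pair: the barrier in electronic energy above the separated molecules at ωB97M-V/def2-TZVP//B3LYP-D3(BJ)/def2-SVP in the gas phase for the trifluoromethyl member, 14.9 kcal/mol, is lower than that for the methoxy member, 16.5 kcal/mol. The two halogens make the other pair: the barrier in electronic energy above the separated molecules at ωB97M-V/def2-TZVP//B3LYP-D3(BJ)/def2-SVP in the gas phase for the chloro member, 16.0 kcal/mol, is lower than that for the fluoro member, 17.1 kcal/mol. Across all four dienes the calculation finds a range of 2.2 kcal/mol between the lowest and the highest value of the barrier in electronic energy above the separated molecules at ωB97M-V/def2-TZVP//B3LYP-D3(BJ)/def2-SVP in the gas phase in the series.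

Does anything else change from member to member? One quantity at a time, and the overall energy of the step is the plainest to ask about. What is the reaction energy of each member? In rising order of the reaction energy in electronic energy between the separate, relaxed molecules of the two sides at ωB97M-V/def2-TZVP//B3LYP-D3(BJ)/def2-SVP in the gas phase: the trifluoromethyl member, -47.9 kcal/mol; the chloro member, -45.8 kcal/mol, and the methoxy member, -45.6 kcal/mol, and the fluoro member, -44.9 kcal/mol, about the same.

Next comes a distance. C1-C7 is one of the two new bonds, and the optimised saddle point gives its length directly. In rising order of the length of C1-C7 at the transition state: the methoxy member, 2.18 Å; the chloro member, 2.23 Å, and the fluoro member, 2.24 Å, and the trifluoromethyl member, 2.25 Å, about the same.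

How far has the bonding come at each saddle point? A length alone leaves that open, and a scale is needed: the bond orders are of Wiberg's kind, in the IAO basis, at B3LYP-D3(BJ)/def2-SVP. On that scale, the transition state is early in all four members.

Do the two new bonds share the work evenly inside each member? Each member has to be asked separately. In the methoxy diene's reaction, C3-C5 stands at 33% of its change in bond order at the transition state of the methoxy member, and C1-C7 stands at 41% of its change in bond order. For the chloro diene, C3-C5 stands at 33% of its change in bond order at the transition state of the chloro member, and C1-C7 stands at 36% of its change in bond order. With the fluoro diene the answer comes as one statement: C1-C7 and C3-C5 are about equally far along at the transition state of the fluoro member. The diene with the carbon-bound group gets a statement of its own: C1-C7 and C3-C5 are about equally far along at the transition state of the trifluoromethyl member.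

Can the evenness of the bond changes be put on one scale for all four? The calculation assigns a synchronicity of 0.90 at the transition state of the methoxy member and a synchronicity of 0.95 at the transition state of the chloro member. For the remaining pair it assigns a synchronicity of 0.98 at the transition state of the fluoro member and a synchronicity of 0.99 at the transition state of the trifluoromethyl member.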